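Given `N#CC1=CC(=O)[CH:7]=[CH:8]C1=O.FC(F)(F)[C:9](=[O:6])[O:10][OH:5]>>N#CC1=CC(=O)[C@H:7]2[C@@H:8](C1=O)[O:5]2.FC(F)(F)[C:9]([OH:6])=[O:10]`, which bonds have to change, and how high is the barrier?

Three bonds have to form and two have to break. C7-O5, C8-O5 and H5-O6 are the new bonds; O5-H5 and O5-O10 are lost. Let us walk through that slowly, starting with the partner that supplies the oxygen, `[O:6]=[C:9]([O:10][OH:5])C(F)(F)F`. Its chain runs from the trifluoromethyl group to C9, which carries O6 as a carbonyl oxygen, and on through O10 to O5, and O5 carries H5. The two oxygens O10 and O5 are joined to each other, and O5 is the atom that changes partners.

Now look at the other molecule, `N#CC1=CC(=O)[CH:7]=[CH:8]C1=O`. It is a six-membered ring with two ring carbonyl groups and two carbon-carbon double bonds. One of those double bonds carries the cyano group. The other one is C7-C8, with a hydrogen on each carbon, and this is where the oxygen arrives. O5 ends up bonded to both C7 and C8, and C7-C8 drops to a single bond. In `N#CC1=CC(=O)[C@@H]2O[C@@H]2C1=O` these three atoms make a three-membered ring, an epoxide, on the six-membered ring. The double bond with the cyano group and both ring carbonyl groups stand in the product as they stood in the starting ring.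

What remains of the oxygen donor has to be tidied up as well. H5 leaves O5 and ends on O6, and C9-O6 drops to a single bond. O10, cut off from O5, stays on C9, and O10-C9 rises to a double bond. The result is `[O:10]=[C:9]([OH:6])C(F)(F)F`, a carboxylic acid in which the two oxygens on C9 have traded roles: the carbonyl oxygen of the start is now the hydroxyl oxygen, and the one that was singly bonded is now the carbonyl oxygen. All of these changes belong to one step with one saddle point, and its height is the next question.

Energies are electronic, at B3LYP-D3(BJ)/def2-SVP; the barrier is counted from the complex of the two partners; each number in a solvent rests on single points at the gas-phase geometries and is set against the gas phase; 0.5 kcal/mol or less counts as about the same. For this step the calculation gives a barrier of 23.1 kcal/mol in the gas phase. Acetonitrile lowers the barrier by 3.6 kcal/mol in the conductor-like model and lowers it by 4.1 kcal/mol in SMD. Toluene lowers the barrier by 1.9 kcal/mol in the conductor-like model and lowers it by 1.9 kcal/mol in SMD. In the conductor-like model the barrier comes out 1.7 kcal/mol lower in acetonitrile than in toluene. Charges are IAO charges. As drawn, the named atoms are C7 and C8 of the ring double bond, then O5, O10, C9 and O6 of the peroxy acid group, and H5 on O5; at them C7-O5, C8-O5 and H5-O6 form, O5-H5 and O5-O10 break, C7-C8 drops to a single bond, C9-O6 drops to a single bond, and O10-C9 rises to a double bond. Signs aside, the named atoms bear about as much charge at the transition state as at the reactant end of the path. In every 100 steps computed alike whose named atoms bear about as much charge, signs aside, at the transition state, acetonitrile in the conductor-like model lowers the barrier in 47, raises it in 18 and leaves it about the same in 35: this step belongs to the 47 with the lower barrier; in SMD acetonitrile lowers this step's barrier.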